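`CC(C)O[C:9](=[O:4])[CH:5]=[C:7]=[O:6].C[C:2](CC(F)(F)F)=[O:8]`

The bonds to make are O4-C2 and C7-O8, and I read them off the reaction as drawn: `CC(C)O[C:9](=[O:4])[CH:5]=[C:7]=[O:6].C[C:2](CC(F)(F)F)=[O:8]>>CC(C)O[C:9]1=[CH:5][C:7](=[O:6])[O:8][C@@:2](C)(CC(F)(F)F)[O:4]1`. As drawn, from left to right, this step is a [4+2] cycloaddition of an alpha-oxoketene with a carbonyl compound to a 1,3-dioxin-4-one.

Now I go through the partners atom by atom. The alpha-oxoketene is `CC(C)O[C:9](=[O:4])[CH:5]=[C:7]=[O:6]`. C9 carries O4 as a carbonyl oxygen, and it also carries the isopropoxy group. C5 holds one hydrogen and stands between C9 and C7. C7 is the ketene carbon, with O6 on it. The carbonyl compound is `C[C:2](CC(F)(F)F)=[O:8]`. C2 carries O8, a methyl group and a methylene group, and that methylene group carries the trifluoromethyl group.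

The product is `CC(C)O[C:9]1=[CH:5][C:7](=[O:6])[O:8][C@@:2](C)(CC(F)(F)F)[O:4]1`. That ring has six members. I walk around it: O4, C9, C5, C7, O8, C2, and back to O4. C2 now holds both O4 and O8, and it keeps its methyl group and its methylene group. Every atom of both partners is still there.

Next, the bonds that are drawn differently on the two sides. C2-O8 drops to a single bond. O4-C9 drops to a single bond. C5-C7 drops to a single bond. C9-C5 rises to a double bond. C9 has swapped its double bond from O4 to C5. C7 keeps O6 as a carbonyl oxygen in the drawing, and O8 is its new neighbour.

That settles the drawing. Now the path itself, and for that I need numbers. Unless something else is named, an energy here is an electronic energy at B3LYP-D3(BJ)/def2-SVP in the gas phase, and a barrier is counted from the complex of the two partners. The bond orders are of Wiberg's kind, in the IAO basis. Along the path the bonds change in one stage.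

I watch O4 with C2, and C7 with O8. 1% into the stretch of the path in which the bonds change, the electronic energy at B3LYP-D3(BJ)/def2-SVP in the gas phase stands at 5.9 kcal/mol above the complex of the two partners; O4-C2 is 2.48 Å long (bond order 0.04), C7-O8 is 2.41 Å long (0.07).

Where does the transition state lie? The transition state comes at 56% of the stretch of the path in which the bonds change.

How far have the bond changes come there? Judged by how far the bond changes have come, the transition state is early.

What do O4-C2 and C7-O8 look like at that saddle point? 56% into the stretch of the path in which the bonds change, the electronic energy at B3LYP-D3(BJ)/def2-SVP in the gas phase stands at 9.2 kcal/mol above the complex of the two partners; O4-C2 is 2.10 Å long (bond order 0.21), C7-O8 is 1.84 Å long (0.38).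

How high is that saddle point? I get a 9.2 kcal/mol barrier in electronic energy above the complex of the two partners at B3LYP-D3(BJ)/def2-SVP in the gas phase. Beside it stands a 12.8 kcal/mol barrier in electronic energy above the complex of the two partners at ωB97M-V/def2-TZVP//B3LYP-D3(BJ)/def2-SVP in the gas phase.

I stay with the same atoms, O4 with C2 and C7 with O8. 97% into the stretch of the path in which the bonds change, the electronic energy at B3LYP-D3(BJ)/def2-SVP in the gas phase stands at 3.5 kcal/mol below the complex of the two partners; O4-C2 is 1.54 Å long (bond order 0.79), C7-O8 is 1.43 Å long (0.88).

The point at 97% of that stretch is not the path's end: its energy stands 4.8 kcal/mol above the minimum at the product end of the path. The step has a reaction energy of -8.3 kcal/mol in electronic energy between the minima at the two ends of the path at B3LYP-D3(BJ)/def2-SVP in the gas phase.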